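Question: for the rearrangement of `C#[C:6][CH2:8][N@H+:2]([CH2-:1])[C:7](=C)C` to `C#[C:6][CH2:1][NH:2][CH2:8][C:7](=C)C`, how high is the barrier, how long are C1-C6 and C8-C6 at the transition state, and where along the path does that transition state lie?

The forecaster could see the two drawn structures, the four bonds that change and the method to be used; it could see no energy, no length and no bond order. The labelled reaction is `C#[C:6][CH2:8][N@@H+:2]([C:7](=C)C)[CH2-:1]>>C#[C:6][CH2:1][NH:2][CH2:8][C:7](=C)C`. In the reactant, N2 carries a formal positive charge and holds three carbon groups: the methylene C1 with its formal negative charge, the methylene C8 that is joined to the alkyne carbon C6, and the alkene carbon C7 of the isopropenyl group. In the product, a neutral amine, N2 keeps C1 and C8. The bond C1-C6 forms and C8-C7 forms, while C8-C6 breaks and N2-C7 breaks. The reacting atoms C1, C6, C8, C7 and N2 make up a ring of five atoms at the transition state.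

The forecaster reasoned that C1 is a strong nucleophile and that C6 is an acceptable site for its attack. From this it expected the new bond to C6 to have closed a good part of its distance at the saddle point, with the old bond from C8 to C6 expected to be only partly stretched. The forecaster thought that cleaving a carbon-carbon single bond along with the bond from nitrogen to the alkene carbon would be costly, so that the barrier should stay high despite a product expected to lie well below the charge-separated reactant. The forecaster argued that the energy release would pull the transition state toward the reactant, and it reasoned that the cleavage of the single bond would push it the other way. Its guess for the position was therefore central.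

Now the computed geometry, beginning with the bond from the ylide carbon to the alkyne. The optimised saddle point has C1-C6 at 3.04 Å at the transition state. The forecast of 2.15 Å for C1-C6 was 0.89 Å too short. The bond that the alkyne carbon gives up appears with C8-C6 at 2.07 Å. On this distance, the forecast of 2.05 Å for C8-C6 was 0.02 Å too short, which counts as a hit.

The energy needs its convention: energies are given in electronic energy at M06-2X/def2-TZVP//B3LYP-D3(BJ)/def2-SVP in the gas phase, unless something else is named, and a barrier is counted from the minimum at the reactant end of the path. The calculation finds a barrier in electronic energy above the minimum at the reactant end of the path at M06-2X/def2-TZVP//B3LYP-D3(BJ)/def2-SVP in the gas phase that comes to 59.1 kcal/mol. The blind forecast of 45.0 kcal/mol for the barrier in electronic energy above the minimum at the reactant end of the path at M06-2X/def2-TZVP//B3LYP-D3(BJ)/def2-SVP in the gas phase was 14.1 kcal/mol too low.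

What remains is the place of the saddle point along the path, and for this charges are IAO charges and bond orders are Wiberg bond orders in the IAO basis, at B3LYP-D3(BJ)/def2-SVP. Bond by bond, C1-C6 has covered 1% of the way to its product bond order at the transition state, and N2-C7 has covered 90% of the way to its product bond order. For the two bonds at C8, C8-C7 has covered 43% of the way to its product bond order, and C8-C6 has covered 56% of the way to its product bond order. On average the four forming and breaking bonds stand at 48% of their change in bond order. As to position, the blind forecast that the transition state would be central holds: the transition state is central.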